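The ring of atoms in which the bonds change has to be read out of one open chain, and the reaction as drawn holds that chain: `CC(C)(C)/[CH:5]=[CH:1]/[CH2:6][O:2][C:4](C(F)(F)F)=[NH:9]>>CC(C)(C)[C@@H:5]([CH:1]=[CH2:6])[NH:9][C:4](C(F)(F)F)=[O:2]`. As drawn, from left to right, this step is a [3,3]-sigmatropic rearrangement of an allylic imidate to an amide (the Overman type).

What is the reactant, and where does the chain run? The reactant `CC(C)(C)/[CH:5]=[CH:1]/[CH2:6][O:2][C:4](=[NH:9])C(F)(F)F` is a single molecule with no partner. Its chain of reacting atoms starts at N9, which carries one hydrogen and is doubly bonded to C4. C4 is singly bonded to O2, O2 to the methylene carbon C6, and C6 to C1, and C1 is doubly bonded to C5. That makes six atoms, with N9 and C5 at the two ends of the chain. At the saddle point these six reacting atoms form a ring, a chair.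

What does each reacting atom bear beyond the chain? C5 carries a tert-butyl group and one hydrogen. C1 carries one hydrogen, and C6 carries two. C4 carries a trifluoromethyl group. O2 carries nothing further, having just its two neighbours in the chain.

Which bonds form and which break? N9-C5 forms, and this new bond joins the two ends of the chain. O2-C6 breaks, which cuts the chain between the oxygen and the methylene carbon. One bond forms and one breaks, and the four remaining bonds change order. C4-O2 rises to a double bond. N9-C4 drops to a single bond. C6-C1 rises to a double bond. C1-C5 drops to a single bond.

What stands at the end of the step? The product `[CH2:6]=[CH:1][C@@H:5]([NH:9][C:4](=[O:2])C(F)(F)F)C(C)(C)C` is the amide. C4 bears O2 as its carbonyl oxygen, along with N9 and the trifluoromethyl group. N9 keeps its hydrogen and links C4 to C5. C5 bears the tert-butyl group, one hydrogen, N9 and C1, and it is drawn as a stereocentre. C1 and C6 make up a vinyl group on C5, with C6 as its methylene end.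

How far a bond has come means the share that it has made of its change in Wiberg bond order between the path's two ends; energies are electronic, at B3LYP-D3(BJ)/def2-SVP, in the gas phase, counted from the minimum at the reactant end of the path. This step's barrier is 29.9 kcal/mol and its reaction energy -15.6 kcal/mol. At the saddle point N9-C5 measures 2.25 Å (bond order 0.28) and O2-C6 measures 2.03 Å (bond order 0.33). At the saddle point the two forming and breaking bonds have come 46% of their way on the mean; its class, 90 steps computed alike, has a median of 45%, with eight of ten from 43% to 48%: this step lies inside that span. These steps split at their median reaction energy, -19.1 kcal/mol: the more downhill half has its saddle points at a median of 45%, the other half at 46%: in this class the two halves do not part clearly; this step is of the less downhill half. From class to class: of the 87 classes computed alike, the third whose median reaction energies are the most downhill (-107.9 kcal/mol to -31.5 kcal/mol) has its classes' saddle points at a median of 27%, the middle third 39%, the third at the uphill end (-9.5 kcal/mol to +39.7 kcal/mol) 51%; this step's class, at -19.1 kcal/mol, is of the middle third; for related steps textbooks know this direction, the more downhill the earlier the saddle point, as the Hammond postulate. Over the steps of this step's class the bond in N9-C5's place is the further along at the saddle point in 0 of every 100, the one in O2-C6's place in 92; in 8 the two are level or no call can be made; in this step O2-C6 is the further along.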